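How high is the barrier when a fluorinated ketene joins a ketene bearing an ethyl and a methyl group, and how far does that height differ from one setting to another?

Let us begin with what sits on the reacting atoms in `FC=[C:9]=[O:8].CC[C:7](C)=[C:5]=O>>CC[C@:7]1(C)/[C:9](=C/F)[O:8][C:5]1=O`. In the fluorinated ketene, C9 is the central carbon. It has a double bond to O8 and a double bond to a carbon that holds one fluorine and one hydrogen. In the other ketene, C5 is the central carbon, with a double bond to its own oxygen and a double bond to C7. C7 is the end carbon, and it bears the ethyl group and the methyl group. Neither molecule carries a formal charge, and each brings two adjacent double bonds that share its central carbon.

Now read the product from the same atoms. C7 has four carbon neighbours: the ethyl group, the methyl group, C5 and C9. All four differ, so C7 is a stereocentre as drawn. O8 stands between C5 and C9, and C5 keeps the double bond to the oxygen it came with. The ring holds four atoms, C7, C9, O8 and C5, so the product is a four-membered lactone. C9 keeps its double bond to the carbon with the fluorine, and that double bond now stands outside the ring.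

Two bonds form. C7-C9 joins the carbon with the ethyl and methyl groups to the central carbon of the fluorinated ketene. C5-O8 joins the central carbon of the other ketene to the oxygen of the fluorinated one. C7-C5 drops to a single bond, and C9-O8 drops to a single bond. No atom is lost, and both molecules end up whole in the one product.

How high is the pass between these structures?

Energies are electronic, at B3LYP-D3(BJ)/def2-SVP; the barrier is counted from the complex of the two partners; each number in a solvent rests on single points at the gas-phase geometries and is set against the gas phase; 0.5 kcal/mol or less counts as about the same.

The calculation finds a barrier of 10.0 kcal/mol in the gas phase for this step.

For acetonitrile, the conductor-like model lowers the barrier by 8.3 kcal/mol; SMD lowers it by 8.1 kcal/mol.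

For toluene, the conductor-like model lowers the barrier by 4.3 kcal/mol; SMD lowers it by 3.6 kcal/mol.

Of the two solvents in the conductor-like model, acetonitrile gives the lower barrier, by 4.0 kcal/mol.

Charges are IAO charges.

The labelled atoms are the two central ketene carbons C5 and C9, the end carbon C7 and the oxygen O8; at them C7-C9 and C5-O8 form, while C7-C5 and C9-O8 drop to single bonds.

The labelled atoms bear 0.11 e more charge, whatever its sign, at the transition state than at the reactant end of the path.

In every 100 steps computed alike whose labelled atoms bear over 0.10 e more charge, signs aside, at the transition state, acetonitrile in the conductor-like model lowers the barrier in 64, raises it in 16 and leaves it about the same in 20: this step belongs to the 64 with the lower barrier; in SMD acetonitrile lowers this step's barrier.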